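`CO[C@@:2]12[CH:9]=[CH:11][C@@H:6]([O:3][C:10]1=O)[CH:5]=[C:8]2SC>>CO[c:2]1[cH:9][cH:11][cH:6][cH:5][c:8]1SC.O=[C:10]=[O:3]`

`CO[C@:2]12[CH:9]=[CH:11][C@H:6]([O:3][C:10]1=O)[CH:5]=[C:8]2C(F)(F)F>>CO[c:2]1[cH:9][cH:11][cH:6][cH:5][c:8]1C(F)(F)F.O=[C:10]=[O:3]`

Each of the two reactions drawn here, read from left to right, is a retro-Diels-Alder loss of carbon dioxide from the bicyclic adduct of a 2-pyrone and an alkyne.

The one change between the two structures is the group on C8: a methylthio group in the methylthio member, a trifluoromethyl group in the trifluoromethyl member. Each reactant is a bicyclic lactone with C2 and C6 as its bridgeheads. Three bridges of two atoms each join them: C9 and C11, linked by a double bond; C5 and C8, linked by a double bond; and the lactone unit of C10 and O3, where C10 carries a carbonyl oxygen and is bonded to C2, and O3 is bonded to C6. C2 carries a methoxy group, and each ring of the skeleton has six atoms. In both members two bonds break, C2-C10 and C6-O3, and no bond forms between atoms that were apart. O3-C10 rises to a double bond, and the lactone bridge leaves as carbon dioxide, made up of C10, O3 and the carbonyl oxygen. The six carbons C2, C9, C11, C6, C5 and C8 form a benzene ring. The changed group stands on C8, an atom that neither loses nor gains a bond to another atom in the drawing. C8 is bonded directly to C2, which loses a bond. The group stays on the ring of the aromatic product, next to the carbon that bears the methoxy group, and carbon dioxide is the second product of each member.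

For either member a barrier is the height above the reactant at its lowest located minimum; each structure is optimised at B3LYP-D3(BJ)/def2-SVP, and the harmonic frequencies are computed on it at the same level; all barriers here come from one level, B3LYP-D3(BJ)/def2-SVP, in the gas phase; a gap is called only where it is larger than 1.0 kcal/mol; the free energies are for 298.15 K, each molecule taken as an ideal gas at 1 atm.

The barriers in electronic energy are 11.4 kcal/mol for the methylthio member and 12.8 kcal/mol for the trifluoromethyl member, a gap of 1.4 kcal/mol with the methylthio member as the lower.

In free energy, the methylthio member has a barrier of 10.1 kcal/mol and the trifluoromethyl member one of 11.8 kcal/mol, a gap of 1.7 kcal/mol with the methylthio member as the lower.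

With the change of the kind of energy the methylthio member's barrier moves by -1.3 kcal/mol and the trifluoromethyl member's by -1.0 kcal/mol; the gap between the two, counted as the trifluoromethyl member's barrier less the methylthio member's, changes from +1.4 kcal/mol to +1.7 kcal/mol, by 0.3 kcal/mol.

For the 329 pairs counted in this class, which 247 reactions make up, the sizes of the moves have these medians: 1.9 kcal/mol for a barrier, 0.2 kcal/mol for a gap; for eight of ten gaps the move is 0.4 kcal/mol or less; of the 129 pairs with a called gap in electronic energy the order is the same in free energy for 103, the other way round for none and too close to call for 26; this pair is one of those counted.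

For a further pair of this class, the gap in electronic energy stands for the gap in free energy, give or take 0.4 kcal/mol in eight cases of ten; a barrier by itself moves by 1.9 kcal/mol in the median, at least twice as far as a gap (0.2 kcal/mol); the 0.4 kcal/mol comes from the spread of the gaps' moves and says nothing of the error of the harmonic treatment.

Here the gap moves by 0.3 kcal/mol, which is within the allowance of 0.4 kcal/mol; the order of the two holds, with the methylthio member the lower in electronic energy as in free energy.

How often such an estimate holds was counted on some computed cases of the class; for further cases it may hold less often.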